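Bonds to break in `CCC[C:3]1=[C:9](C)[CH2:5][C:4](=[O:1])[CH2:6]1>>CCC[C:3]([C:9](C)=[CH2:5])=[CH2:6].[C-:4]#[O+:1]`: C5-C4 and C6-C4, the two that tie the carbonyl carbon into the ring. C5-C9 rises to a double bond, C3-C6 rises to a double bond, and C9-C3 drops to a single bond. The step drawn here, read from left to right, is a cheletropic loss of carbon monoxide from a cyclic ketone to a diene.

Now the reactant, atom by atom, so that future me can redraw it from these notes alone. `CCC[C:3]1=[C:9](C)[CH2:5][C:4](=[O:1])[CH2:6]1` has a five-membered ring of carbons, and walking round it gives C3, C9, C5, C4, C6 and back to C3. C4 is the carbonyl carbon, double-bonded to O1 and carrying no hydrogen. The ring's carbon-carbon double bond is C9-C3, and C5 and C6 stand between it and C4.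

What sits on the reacting atoms: C3 carries a propyl chain, an unbranched group of three carbons. C9 carries a methyl group. C5 and C6 are methylene groups with two hydrogens each, and each is bonded to C4 on one side and to an alkene carbon on the other: C5 to C9, C6 to C3. So both breaking bonds run from the carbonyl carbon to a methylene carbon, and the two methylene carbons differ in what sits next door: C5 has the methyl-bearing C9 as its neighbour, C6 the propyl-bearing C3.

On the right, `[CH2:5]=[C:9](C)[C:3](=[CH2:6])CCC` is the open-chain diene. Its four-carbon backbone runs C5, C9, C3, C6, with C5 and C6 as the two methylene ends. The methyl group stays on C9 and the propyl chain stays on C3. The second product is carbon monoxide, `[C-:4]#[O+:1]`, made up of C4 and O1, drawn with a triple bond between them, a formal negative charge on C4 and a formal positive charge on O1. Atom count: the five ring carbons split into four in the diene and one in carbon monoxide.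

No pair of atoms gets a bond here that it lacked in the reactant. Every change outside the two breaking bonds is a change of order on a bond already present, and C4-O1 belongs on that list, double as drawn in the ketone and triple as drawn in carbon monoxide. One molecule goes in, two come out.

At B3LYP-D3(BJ)/def2-SVP in the gas phase: electronic energies, counted from the minimum at the reactant end of the path; a bond's progress is the share made of its change in Wiberg bond order between the path's two ends. The step has a barrier of 56.7 kcal/mol and a reaction energy of +32.1 kcal/mol. The saddle point in numbers: C5-C4 2.12 Å (bond order 0.41) and C6-C4 2.11 Å (bond order 0.41). There the two breaking bonds have come 58% of their way on the mean; in its class, 333 steps computed alike, the median is 58% and eight of ten lie between 56% and 60%: this step lies inside that span. These steps split at their median reaction energy, +28.4 kcal/mol: the less uphill half has its saddle points at a median of 57%, the other half at 58%: within a point of each other: in this class the two halves do not part; this step is of the more uphill half. The 87 classes computed alike, cut in three by their median reaction energies: in the most downhill third (-107.9 kcal/mol to -31.5 kcal/mol) the classes' saddle points lie at a median of 27%, in the middle third at 39%, in the third at the uphill end (-9.5 kcal/mol to +39.7 kcal/mol) at 51%; this step's class, at +28.4 kcal/mol, is of the last third; for related steps textbooks know this direction, the more downhill the earlier the saddle point, as the Hammond postulate. Within 2 points of the median of this step's class: there lie eight of ten or more of its steps, and so much a next step of the class has to allow for. On the same geometries the more reliable ωB97M-V/def2-TZVP gives this step a reaction energy of +27.5 kcal/mol. At ωB97M-V/def2-TZVP the median reaction energy for this step's class would be about +24 kcal/mol in place of +28.4 kcal/mol.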